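The reacting atoms and the groups on them can be read from the drawing: `CC[C:9]#[N+:1][CH2-:4].CC[C:3](C(F)F)=[O:7]>>CC[C:9]1=[N:1][CH2:4][O:7][C@:3]1(CC)C(F)F`. The step drawn here, read from left to right, is a 1,3-dipolar cycloaddition of a nitrile ylide to a carbonyl group. In the ylide `[CH2-:4][N+:1]#[C:9]CC`, C9 carries an ethyl group and is triple-bonded to N1, which bears the formal plus charge; N1 also holds C4, a methylene end with the formal minus charge. In the ketone `CC[C:3](=[O:7])C(F)F`, the carbonyl carbon C3 carries an ethyl group and a difluoromethyl group, and its double bond goes to O7. The product `CC[C:9]1=[N:1][CH2:4][O:7][C@:3]1(CC)C(F)F` is one neutral molecule built on a five-membered ring of three carbons, one nitrogen and one oxygen. Two bonds form: C9-C3 joins the ethyl-bearing carbon of the ylide to the carbonyl carbon, and C4-O7 joins the methylene end to the carbonyl oxygen. The carbonyl bond C3-O7 drops to a single bond in the same step. The triple bond of the ylide stands as a carbon-nitrogen double bond in the ring, and neither formal charge is left. C3 now carries four different groups, ethyl, difluoromethyl, O7 and C9, and is drawn with one defined configuration. C4 stands between N1 and O7 as a ring methylene. One set of geometries, optimised at B3LYP-D3(BJ)/def2-SVP, serves both levels; electronic energies in the gas phase are used throughout; a reaction energy is the difference between the separate, relaxed molecules of the two sides. This step's reaction energy reads -59.4 kcal/mol at B3LYP-D3(BJ)/def2-SVP and -53.1 kcal/mol at B3LYP-D3(BJ)/def2-TZVP: a shift of +6.3 kcal/mol. In this class, with 51 steps counted, the same change of level shifts the reaction energy by +4.8 kcal/mol in the median, by +3.8 kcal/mol to +7.0 kcal/mol in eight of ten; this step, one of those counted, lies inside that span. On a further step of the class, the estimate of the reaction energy at B3LYP-D3(BJ)/def2-TZVP is the value at B3LYP-D3(BJ)/def2-SVP plus 4.8 kcal/mol, with a margin of 2.2 kcal/mol (how far that span reaches from its median); what the margin covers is the shift's spread among the counted steps, not the error of either level. Worked on this step, -59.4 kcal/mol plus 4.8 kcal/mol makes -54.6 kcal/mol; the value computed at B3LYP-D3(BJ)/def2-TZVP is -53.1 kcal/mol; the difference, 1.5 kcal/mol, is inside the margin. With the geometries unchanged, a better level, ωB97M-V/def2-TZVP, gives this step a reaction energy of -65.0 kcal/mol.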